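`CC(=O)c1ccc([C:2](=[O:9])[SiH3:7])cc1`

Which bonds have to be made and broken at C2, O9 and Si7 in this step?

Let us start from the reaction as drawn: `CC(=O)c1ccc([C:2](=[O:9])[SiH3:7])cc1>>CC(=O)c1ccc([C:2][O:9][SiH3:7])cc1`.

As drawn, from left to right, this step is a 1,2-shift of silicon from carbon to oxygen in an acylsilane.

The reactant is built on a benzene ring of six carbons with two substituents para to each other. One substituent is an acetyl group, a carbonyl carbon bearing a methyl group. The other is the acylsilane unit, and all the reacting atoms sit there. C2 is joined to a ring carbon, doubly bonded to O9 and singly bonded to Si7. O9 has C2 as its one neighbour. Si7 has C2 and three hydrogens as its neighbours. No atom on either side of the arrow carries a formal charge, and the two sides hold the same atoms, which makes them isomers.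

Three bonds change, all among these three atoms. Si7-O9 is the new bond that forms. Si7-C2 is the bond that breaks. C2-O9 drops to a single bond. The acetyl group and the ring are untouched in this step.

In the product O9 bears two single bonds, one to C2 and one to Si7, and Si7 bears O9 and its three hydrogens. C2 now bears two neighbours, the ring carbon and O9, and no hydrogen, which makes it a carbene carbon as drawn.

In this class one molecule passes through the saddle point; level, geometries and harmonic frequencies: B3LYP-D3(BJ)/def2-SVP, gas phase; both barriers count from the reactant at its lowest located minimum. Added here is the change in zero-point energy, the energy that a molecule's vibrations keep even at absolute zero. A correction of -0.4 kcal/mol leads from 35.7 kcal/mol in electronic energy to 35.3 kcal/mol with zero-point energy. In the 81 reactions counted for this class the median correction is -0.7 kcal/mol, four in five from -1.1 kcal/mol to -0.4 kcal/mol. What to try on a further reaction of the class: take off 0.7 kcal/mol, allow a margin of 0.4 kcal/mol; at least four cases in five stayed inside that. Here: 35.0 kcal/mol with the median correction, 35.3 kcal/mol by the calculation: 0.3 kcal/mol apart, inside the margin.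

How often such an estimate holds was counted on some computed cases of the class; for further cases it may hold less often.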